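Two bonds have to form in `C[C:3](C)=[N+:8]=[N-:5].CCCC[C:1]#[CH:9]>>CCCC[C:1]1=[CH:9][C:3](C)(C)[N:8]=[N:5]1`: C3-C9 and N5-C1. In the same step C3-N8 drops to a single bond, and C9-C1, drawn triple on the left, is drawn double on the right. The atoms C3, N8, N5, C1 and C9 end up in one ring, with two methyl groups on C3 and the butyl chain on C1. As drawn, from left to right, this step is a 1,3-dipolar cycloaddition of a diazo compound to an alkyne.

How high is the barrier on the way to this ring? One saddle point answers with several numbers, and two choices settle which one is quoted: the kind of energy, and the place where the count starts. Which number belongs to which choice?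

What follows is electronic energy at ωB97M-V/def2-TZVP on geometries from B3LYP-D3(BJ)/def2-SVP in the gas phase, with each barrier counted from the separated molecules, wherever nothing else is named. On that footing the calculation gives a barrier that comes to 12.7 kcal/mol above the separated molecules, in electronic energy at ωB97M-V/def2-TZVP//B3LYP-D3(BJ)/def2-SVP in the gas phase. The first term to join the bare electronic energy is the zero-point term, and with it the step has a barrier that comes to 13.5 kcal/mol above the separated molecules, in electronic energy with zero-point energy at ωB97M-V/def2-TZVP//B3LYP-D3(BJ)/def2-SVP in the gas phase. Enthalpy comes next, with a barrier that comes to 13.0 kcal/mol above the separated molecules, in enthalpy at ωB97M-V/def2-TZVP//B3LYP-D3(BJ)/def2-SVP in the gas phase. For free energy, the harmonic treatment leaves the step with a barrier that comes to 25.4 kcal/mol above the separated molecules, in free energy (harmonic, 1 atm) at ωB97M-V/def2-TZVP//B3LYP-D3(BJ)/def2-SVP in the gas phase.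

The treatment of low modes after Grimme gives each vibration an entropy between that of a harmonic oscillator and that of a free rotor, the softer the vibration, the closer to the rotor, while zero-point energy and enthalpy stay harmonic. Applied to this step, that treatment yields a barrier that comes to 26.4 kcal/mol above the separated molecules, in free energy (low modes after Grimme, 1 atm) at ωB97M-V/def2-TZVP//B3LYP-D3(BJ)/def2-SVP in the gas phase. The remaining choice along this line is the standard state. With harmonic vibrations it produces a barrier that comes to 23.6 kcal/mol above the separated molecules, in free energy (harmonic, 1 M) at ωB97M-V/def2-TZVP//B3LYP-D3(BJ)/def2-SVP in the gas phase. With the low modes treated after Grimme, it produces a barrier that comes to 24.5 kcal/mol above the separated molecules, in free energy (low modes after Grimme, 1 M) at ωB97M-V/def2-TZVP//B3LYP-D3(BJ)/def2-SVP in the gas phase.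

All of these counts begin at the separated molecules. From a second zero the step has a barrier that comes to 15.6 kcal/mol above the complex of the two partners, in electronic energy at ωB97M-V/def2-TZVP//B3LYP-D3(BJ)/def2-SVP in the gas phase. The zero-point term brings a barrier that comes to 16.0 kcal/mol above the complex of the two partners, in electronic energy with zero-point energy at ωB97M-V/def2-TZVP//B3LYP-D3(BJ)/def2-SVP in the gas phase. Enthalpy stands at a barrier that comes to 14.7 kcal/mol above the complex of the two partners, in enthalpy at ωB97M-V/def2-TZVP//B3LYP-D3(BJ)/def2-SVP in the gas phase. The harmonic treatment of free energy comes out as a barrier that comes to 20.8 kcal/mol above the complex of the two partners, in free energy (harmonic, 1 atm) at ωB97M-V/def2-TZVP//B3LYP-D3(BJ)/def2-SVP in the gas phase. The low-mode treatment comes out as a barrier that comes to 18.5 kcal/mol above the complex of the two partners, in free energy (low modes after Grimme, 1 atm) at ωB97M-V/def2-TZVP//B3LYP-D3(BJ)/def2-SVP in the gas phase. At the molar standard state the harmonic count has a barrier that comes to 20.8 kcal/mol above the complex of the two partners, in free energy (harmonic, 1 M) at ωB97M-V/def2-TZVP//B3LYP-D3(BJ)/def2-SVP in the gas phase. The low-mode count there has a barrier that comes to 18.5 kcal/mol above the complex of the two partners, in free energy (low modes after Grimme, 1 M) at ωB97M-V/def2-TZVP//B3LYP-D3(BJ)/def2-SVP in the gas phase.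

How far apart do the two zeros lie? Counted from the complex of the two partners the barrier in electronic energy at B3LYP-D3(BJ)/def2-SVP in the gas phase is 4.1 kcal/mol higher than counted from the separated molecules. One caution: in a basis of this size each partner borrows the other's basis functions once the two are close, which lowers the complex and the transition state by a few kcal/mol against the separated molecules (basis-set superposition).

Where does the step lead? The end of the path is the ring `CCCCC1=CC(C)(C)N=N1`. The path shows a reaction energy that comes to -51.7 kcal/mol between the minima at the two ends of the path, in electronic energy at B3LYP-D3(BJ)/def2-SVP in the gas phase. It also shows a reaction energy that comes to -56.7 kcal/mol between the minima at the two ends of the path, in electronic energy at ωB97M-V/def2-TZVP//B3LYP-D3(BJ)/def2-SVP in the gas phase.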